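Consider the fragmentation `[H]/N=[C:7](/O[OH:9])[C:1](=C)C>>C=[CH:1]C.N=[C:7]1O[O:9]1`, in which one molecule gives two. How high is the barrier, and how long are the four changing bonds at the transition state? Energies are given in electronic energy at B3LYP-D3/TZVP in the gas phase, unless something else is named, and a barrier is counted from the reactant as the data set optimised it on its own. The RGD1 data set reports no path followed from this saddle point at a DFT level; it assigned the saddle point to this reaction with a trained classifier; the energies, at B3LYP-D3/TZVP, are the set's own, and the bond orders and charges are ours, at B3LYP-D3(BJ)/def2-SVP on the set's geometries.

What does the reactant look like? In `[H]/N=[C:7](/O[OH:9])[C:1](=C)C` the imine carbon C7 carries three things: the nitrogen, the oxygen of a hydroperoxy group, and the alkene carbon C1. The hydroperoxy group has the oxygen O9 at its outer position, and O9 holds the hydrogen H9. C1 bears a methyl group and a terminal methylene group.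

What do the products look like? In `C=[CH:1]C` C1 has the former H9 where C7 was. In `N=[C:7]1O[O:9]1` C7 sits in a three-membered ring with both oxygens.

Which bonds change, then? C1-H9 forms and C7-O9 forms. O9-H9 breaks and C7-C1 breaks. The four reacting atoms C1, H9, O9 and C7 make a ring of four atoms at the transition state.

How long is each of these four contacts at the saddle point? The optimised geometry has 1.12 Å for C1-H9 and 2.34 Å for C7-O9 and 1.82 Å for O9-H9 and 1.89 Å for C7-C1 at the transition state.

How far has each bond changed in that one picture? A word on terms: by bond order is meant the Wiberg bond order in the IAO basis, by charge the IAO charge, at B3LYP-D3(BJ)/def2-SVP on the data set's geometries. For the hydrogen, the calculation gives that O9-H9 has made 87% of its change in bond order at the transition state, and that C1-H9 has made 84% of its change in bond order. On these two bonds to H9: at the transition state, O9-H9 and C1-H9 are about equally far along.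

What of the two bonds at C7? Here the calculation gives that C7-C1 has made 55% of its change in bond order at the transition state, while C7-O9 has made 13% of its change in bond order. Set side by side, at the transition state, C7-C1 is further along than C7-O9.

How evenly are the four changes spread, and where does the saddle point lie between the two sides? The calculation gives a synchronicity of 0.71 at the transition state, and the four forming and breaking bonds have made 60% of their change in bond order on average at the transition state. On its position, the saddle point is central.

Where does the charge sit on the atoms whose bond to each other is to close the small ring? The calculation gives O9 with a charge of -0.45 e at the transition state and C7 with a charge of 0.40 e.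

How high is the climb? The calculation gives a barrier of 77.7 kcal/mol in electronic energy at B3LYP-D3/TZVP in the gas phase (above the reactant as the data set optimised it on its own).

How do the two sides compare in energy? The calculation gives a reaction energy in electronic energy at B3LYP-D3/TZVP in the gas phase (between the molecules of the two sides, each as the data set optimised it on its own) that comes to 36.8 kcal/mol.

And the way back? For the back reaction the calculation gives a reverse barrier of 40.9 kcal/mol in electronic energy at B3LYP-D3/TZVP in the gas phase (above the separate products, each as the data set optimised it on its own).

In short: a barrier of 77.7 kcal/mol in electronic energy at B3LYP-D3/TZVP in the gas phase (above the reactant as the data set optimised it on its own); C1-H9 at 1.12 Å and C7-O9 at 2.34 Å and O9-H9 at 1.82 Å and C7-C1 at 1.89 Å at the transition state.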